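Take a look at the step as drawn: `CC(C)C[C:5]#[C:1][CH2:2][N+:4](C)(C)[O-:8]>>CC(C)C[C:5](=[C:1]=[CH2:2])[O:8][N:4](C)C`. Start on the left, with the groups around the reacting atoms. N4 carries two methyl groups, the methylene carbon C2 and O8, with a formal positive charge on the nitrogen and a formal negative charge on the oxygen. C2 is joined to C1, one end of the carbon-carbon triple bond. The other end of that triple bond, C5, carries an isobutyl group.

Now compare the right side. What has to change? C5-O8 forms and C2-N4 breaks, while the nitrogen-oxygen bond stays in place. C1-C2 rises to a double bond, and C5-C1 goes from a triple to a double bond, which leaves C1 as the central carbon of an allene. The step drawn here, read from left to right, is a [2,3] shift of propargylamine N-oxides to O-allenyl hydroxylamines.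

Three questions are open. What do the two reacting bonds look like at the saddle point? Which has moved further there? And what does the passage cost?

The transition state, with a single imaginary frequency of 149i cm-1, has lengths of 2.15 Å for C5-O8 and 2.04 Å for C2-N4 at the transition state. Set those against the ends of the path: the reactant has a C2-N4 distance of 1.54 Å at the reactant end of the path, and the product has a C5-O8 distance of 1.38 Å at the product end of the path.

How far has each bond come? You need a measure for that: the charges are IAO charges and the bond orders are of Wiberg's kind, in the IAO basis, at B3LYP-D3(BJ)/def2-SVP. C5-O8 has covered 26% of the way to its product bond order at the transition state, and C2-N4 has covered 51% of the way to its product bond order. At the transition state, C5-O8 is less advanced than C2-N4.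

And the motion across the saddle point? Of the stretching of the two forming and breaking bonds in the imaginary mode, C5-O8 makes up 79%.

Where does this put the transition state between reactant and product? On average the two forming and breaking bonds stand at 38% of their change in bond order at the transition state, and this is an early transition state.

What happens to the charge on the oxygen as it reaches for carbon? The calculation pairs O8 with a charge of -0.71 e at the reactant end of the path with O8 with a charge of -0.49 e at the transition state. For its carbon partner, the pairing is C5 with a charge of -0.02 e at the reactant end of the path with C5 with a charge of 0.06 e at the transition state.

Now you can turn to the energies, and here is the convention: energies are given in free energy (low modes after Grimme, 1 atm) at PBE0-D3(BJ)/def2-TZVP//B3LYP-D3(BJ)/def2-SVP in the gas phase and a barrier is counted from the minimum at the reactant end of the path, unless something else is named. How high is the climb? The calculation gives a barrier of 15.8 kcal/mol above the minimum at the reactant end of the path, in free energy (low modes after Grimme, 1 atm) at PBE0-D3(BJ)/def2-TZVP//B3LYP-D3(BJ)/def2-SVP in the gas phase. And where does the step end? The computed profile closes with a reaction energy of -16.2 kcal/mol between the minima at the two ends of the path, in free energy (low modes after Grimme, 1 atm) at PBE0-D3(BJ)/def2-TZVP//B3LYP-D3(BJ)/def2-SVP in the gas phase.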